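Look at the two molecules you start from, `CC(=O)/[CH:6]=[N+:1](/C)[O-:2]` and `C[Se][CH:5]=[CH2:3]`. All four paths begin from this same pair, and all four end in a ring of five atoms made of O2, N1, C6, C3 and C5. In the nitrone, O2 and C6 flank N1; C6 carries the acetyl group and N1 a methyl group. In the selenide, C3 is the bare methylene end of the double bond, and C5 is the carbon with the methylseleno group.

What can differ? The substituted carbon, C5, can bond to O2, and then C6-C3 is the other new bond. Or C5 can bond to C6, and then O2-C3 is the other new bond. Either way, two bonds form. C6-N1 drops to a single bond and C5-C3 drops to a single bond. Each of the two ways comes as endo and as exo, and that gives you four names. The endo substituted carbon at oxygen path runs `CC(=O)/[CH:6]=[N+:1](/C)[O-:2].C[Se][CH:5]=[CH2:3]>>C[Se][C@H:5]1[O:2][N:1](C)[C@H:6](C(C)=O)[CH2:3]1`. The exo substituted carbon at carbon path leads to `C[Se][C@@H]1CON(C)[C@@H]1C(C)=O`, the endo substituted carbon at carbon path to `C[Se][C@H]1CON(C)[C@@H]1C(C)=O`, and the exo substituted carbon at oxygen path to `C[Se][C@H]1C[C@@H](C(C)=O)N(C)O1`.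

Three questions, then. How far have the new bonds come at each transition state? How high is each barrier? And what goes along with those barriers?

Before you read the transition states, note that bond orders are Wiberg bond orders in the IAO basis, at B3LYP-D3(BJ)/def2-SVP. Start with the endo substituted carbon at oxygen path. Its optimised transition state has lengths of 2.11 Å for C6-C3 and 2.11 Å for O2-C5 at the transition state of the endo substituted carbon at oxygen path and a synchronicity of 0.91 at the transition state of the endo substituted carbon at oxygen path. At that point the two forming bonds have made 40% of their change in bond order on average at the transition state of the endo substituted carbon at oxygen path. What follows is electronic energy at ωB97M-V/def2-TZVP on geometries from B3LYP-D3(BJ)/def2-SVP in the gas phase wherever nothing else is named, with each barrier counted from the separated molecules. On that footing the calculation assigns this path a 12.5 kcal/mol barrier in electronic energy above the separated molecules at ωB97M-V/def2-TZVP//B3LYP-D3(BJ)/def2-SVP in the gas phase on the endo substituted carbon at oxygen path.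

Now the exo substituted carbon at carbon path, where O2-C3 and C6-C5 are the new bonds. Its transition state has lengths of 2.26 Å for C6-C5 and 1.98 Å for O2-C3 at the transition state of the exo substituted carbon at carbon path and a synchronicity of 0.91 at the transition state of the exo substituted carbon at carbon path. Here the two forming bonds have made 41% of their change in bond order on average at the transition state of the exo substituted carbon at carbon path. In the calculation this path comes to a 15.1 kcal/mol barrier in electronic energy above the separated molecules at ωB97M-V/def2-TZVP//B3LYP-D3(BJ)/def2-SVP in the gas phase on the exo substituted carbon at carbon path.

The endo partner has the same two new bonds. What does its structure look like? The computed saddle point has lengths of 2.19 Å for C6-C5 and 1.99 Å for O2-C3 at the transition state of the endo substituted carbon at carbon path and a synchronicity of 0.95 at the transition state of the endo substituted carbon at carbon path. Here the two forming bonds have made 43% of their change in bond order on average at the transition state of the endo substituted carbon at carbon path. This path shows a 14.1 kcal/mol barrier in electronic energy above the separated molecules at ωB97M-V/def2-TZVP//B3LYP-D3(BJ)/def2-SVP in the gas phase on the endo substituted carbon at carbon path.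

That leaves the exo substituted carbon at oxygen path, with C6-C3 and O2-C5 as the new bonds. Its transition state has lengths of 2.10 Å for C6-C3 and 2.16 Å for O2-C5 at the transition state of the exo substituted carbon at oxygen path and a synchronicity of 0.86 at the transition state of the exo substituted carbon at oxygen path. Here the two forming bonds have made 38% of their change in bond order on average at the transition state of the exo substituted carbon at oxygen path. The calculation assigns it an 11.7 kcal/mol barrier in electronic energy above the separated molecules at ωB97M-V/def2-TZVP//B3LYP-D3(BJ)/def2-SVP in the gas phase on the exo substituted carbon at oxygen path.

So what about the two paths that bond C5 to O2? In the calculation, the barrier in electronic energy above the separated molecules at ωB97M-V/def2-TZVP//B3LYP-D3(BJ)/def2-SVP in the gas phase of the exo substituted carbon at oxygen path and that of the endo substituted carbon at oxygen path lie 0.8 kcal/mol apart, which counts as about the same. The exo substituted carbon at oxygen path and the endo substituted carbon at oxygen path lie too close to name a winner.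

Next, set the two endo paths side by side: the barrier in electronic energy above the separated molecules at ωB97M-V/def2-TZVP//B3LYP-D3(BJ)/def2-SVP in the gas phase on the endo substituted carbon at carbon path, 14.1 kcal/mol, is higher than that on the endo substituted carbon at oxygen path, 12.5 kcal/mol. Now the two exo paths: the barrier in electronic energy above the separated molecules at ωB97M-V/def2-TZVP//B3LYP-D3(BJ)/def2-SVP in the gas phase on the exo substituted carbon at carbon path, 15.1 kcal/mol, is higher than that on the exo substituted carbon at oxygen path, 11.7 kcal/mol.

Where does each transition state stand between the two sides? The transition state of the endo substituted carbon at oxygen path is central, the transition state of the exo substituted carbon at carbon path is central and the transition state of the endo substituted carbon at carbon path is central. As for the remaining path, the transition state of the exo substituted carbon at oxygen path is early. How do the two new bonds compare on the endo substituted carbon at carbon path? At the transition state of the endo substituted carbon at carbon path, O2-C3 and C6-C5 are about equally far along.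

Turn now to the four products: in the calculation, in rising order of the reaction energy in electronic energy between the separate, relaxed molecules of the two sides at ωB97M-V/def2-TZVP//B3LYP-D3(BJ)/def2-SVP in the gas phase: the endo substituted carbon at oxygen path, -34.4 kcal/mol; the exo substituted carbon at oxygen path, -33.2 kcal/mol; the endo substituted carbon at carbon path, -32.1 kcal/mol; the exo substituted carbon at carbon path, -30.9 kcal/mol. Does the reaction energy go along with the barrier here? Among the four paths, in every pair that differs in both, the lower barrier in electronic energy above the separated molecules at ωB97M-V/def2-TZVP//B3LYP-D3(BJ)/def2-SVP in the gas phase goes with the lower reaction energy between the separate, relaxed molecules of the two sides.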